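What could the forecaster see? Two structures, the bonds that change, the level and the medium. Every number of the calculation lay out of its sight. The drawings fix who is who. Partner A is `O=[C:2]=[CH:6]Br`, which bears C2 and C6, and partner B is `CCOC[CH:4]=[O:7]`, which bears C4 and O7. C6 carries the bromine and is doubly bonded to C2, which also carries a doubly bonded oxygen. C4 carries the ethoxymethyl group and is doubly bonded to O7. Two bonds form, C6-C4 and C2-O7. C6-C2 and C4-O7 each drop to a single bond. The drawn product holds a four-membered ring.

What can be reasoned from so little? The forecaster reasoned that C2 would be strongly electrophilic and that the lone pair on O7 would be the natural nucleophile. It argued that C2-O7 should be fairly well formed at the transition state while C6-C4 should still be long. The forecaster reasoned that bromine on C6 should pull electron density from partner A and make C2 more electrophilic. It thought the ethoxymethyl group would temper the nucleophilicity of O7 slightly. It also reasoned that bringing two molecules together should carry an entropy penalty in the free energy. From these points the forecaster guessed a figure for the barrier and a figure for each forming length. The forecaster concluded from an average over the two bonds that the transition state would be central.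

Before any length, what kind of path is this? In the calculation, the path runs in one stage. How long is the forming bond to O7 at the saddle point? The optimised structure has C2-O7 measuring 1.77 Å at the transition state. The forecast of 1.85 Å for C2-O7 is 0.08 Å longer than the calculated value and counts as a hit. And the bond between the two carbons? There the calculation finds C6-C4 measuring 2.33 Å. The forecast of 2.35 Å for C6-C4 is 0.02 Å longer than the calculated value and counts as a hit. Those lengths mean little without their end point. The product holds C2-O7 measuring 1.37 Å at the product end of the path and C6-C4 measuring 1.54 Å.

Next comes the cost, and the terms of the count must be fixed. The level is ωB97M-V/def2-TZVP//B3LYP-D3(BJ)/def2-SVP in the gas phase and the energies are given in free energy (low modes after Grimme, 1 M), unless something else is named; a barrier is counted from the separated molecules. What does it take to bring each partner into its transition-state shape, and what do the two recover from each other? The 18.8 kcal/mol of electronic energy to distort partner A, the 6.4 kcal/mol of electronic energy to distort partner B and the electronic interaction energy of -11.5 kcal/mol between them add up to the barrier of 13.7 kcal/mol in electronic energy above the separated molecules at B3LYP-D3(BJ)/def2-SVP in the gas phase. The question still open is the height in free energy. Here the calculation arrives at a 32.3 kcal/mol barrier in free energy (low modes after Grimme, 1 M) above the separated molecules at ωB97M-V/def2-TZVP//B3LYP-D3(BJ)/def2-SVP in the gas phase. The blind forecast of 33.0 kcal/mol for the barrier in free energy (low modes after Grimme, 1 M) above the separated molecules at ωB97M-V/def2-TZVP//B3LYP-D3(BJ)/def2-SVP in the gas phase lies 0.7 kcal/mol over the calculated value and counts as a hit. And what lies past the saddle point? Across the whole step the calculation places a -21.3 kcal/mol reaction energy in free energy (low modes after Grimme, 1 M) between the separate, relaxed molecules of the two sides at ωB97M-V/def2-TZVP//B3LYP-D3(BJ)/def2-SVP in the gas phase.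

That leaves the look of the transition state, and its measures have to be defined. The charges are IAO charges and the bond orders are of Wiberg's kind, in the IAO basis, at B3LYP-D3(BJ)/def2-SVP. Has charge crossed between the partners? Partner A has taken up 0.06 e of charge at the transition state, and partner B has given up 0.06 e of charge at the transition state. What do the bond orders say of the new bonds? The saddle point has C6-C4 with a bond order of 0.28 at the transition state and C2-O7 with a bond order of 0.44. And the two old ones? Inside the partners stand C6-C2 with a bond order of 1.36 and C4-O7 with a bond order of 1.44. How far is that on the way from start to finish? C6-C4 stands at 28% of its change in bond order, and C2-O7 stands at 42% of its change in bond order. On average the two forming bonds stand at 35% of their change in bond order, with a synchronicity of 0.81 at the transition state. The blind forecast that the transition state would be central does not hold: the transition state is early.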